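Bonds to make and break, read off `C[Se@@:5](=[O:1])[C:3]1([CH2:7]C#N)CCCCCC1>>C[Se:5][OH:1].N#C[CH:7]=[C:3]1CCCCCC1`: H7-O1 forms, while H7-C7 and C3-Se5 break. The step drawn here, read from left to right, is a selenoxide syn elimination.

Left side, one molecule: `C[Se@@:5](=[O:1])[C:3]1([CH2:7]C#N)CCCCCC1`. Its ring has seven carbons. C3 is the ring atom with two substituents on it. One is Se5, which also bears a methyl group and O1; the selenium-oxygen link is drawn double, and Se5 is drawn with a defined configuration. The other is C7, a methylene carbon with H7, a second hydrogen and the cyano group.

Right side, two separate molecules. The selenium one is `C[Se:5][OH:1]`: Se5 has the methyl group and a single bond to O1, and O1 carries the former H7. Note to self: H7 passes from C7 to O1, so the hydrogen ends up on the oxygen that started on selenium. The other molecule is `N#C[CH:7]=[C:3]1CCCCCC1`, the seven-membered carbon ring with a double bond leaving it. C7-C3 rises to a double bond. C7 now has one hydrogen and the cyano group, and C3 has no selenium partner. Neither product has a drawn stereocentre.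

By reaction energy is meant the difference between the separate, relaxed molecules of the two sides; the geometries come from B3LYP-D3(BJ)/def2-SVP and stay the same at both levels; the comparison is of electronic energies in the gas phase. This step's reaction energy is -13.3 kcal/mol at B3LYP/def2-SVP and -2.6 kcal/mol at B3LYP-D3(BJ)/def2-SVP; the shift is +10.7 kcal/mol. For this class (99 counted steps), the median shift is +8.2 kcal/mol and eight of ten fall between +6.4 kcal/mol and +11.7 kcal/mol; among those counted, this step lies inside that span. On a further step of the class, the class's rule gives its reaction energy at B3LYP-D3(BJ)/def2-SVP as the one at B3LYP/def2-SVP plus 8.2 kcal/mol, give or take 3.5 kcal/mol, that span's farthest reach from its median; such a margin covers the move from one level to the other and says nothing of the error left at the second. For this step the rule yields -13.3 kcal/mol plus 8.2 kcal/mol, that is -5.1 kcal/mol; at B3LYP-D3(BJ)/def2-SVP the calculation gives -2.6 kcal/mol, 2.5 kcal/mol away, inside the margin.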